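In `N[CH:8](O)[NH:9][CH:6](O)O>>N/[C:8](O)=[NH+:9]/[C-:6](O)O.[H][H]`, C8 bears an amino group, a hydroxyl group and the hydrogen H8, C6 bears two hydroxyl groups and the hydrogen H6, and N9, with one hydrogen of its own, links the two carbons. In this step, as in every member of its class, a hydrogen-hydrogen bond forms, two carbon-hydrogen bonds break and a carbon-nitrogen single bond becomes a double bond; the members are steps that start from one molecule, all from two public data sets and recomputed here. In the steps of one class the same bonds change and the same ones share an atom; the members have at most 7 non-hydrogen atoms. The reactant is an open chain, and its backbone runs from the amino nitrogen through C8 and N9 to C6. Each of the two reacting carbons is a saturated centre with three bonds to heteroatoms and one bond to hydrogen: two nitrogens and one oxygen at C8, one nitrogen and two oxygens at C6. N9 is neutral, with three single bonds, and it stands between the two carbons that carry the reacting hydrogens. C8-H8 breaks and C6-H6 breaks, and H8 and H6 are joined in the new bond H6-H8, which leaves as molecular hydrogen. One molecule gives two. C8-N9 rises to a double bond, and in the organic product N9 bears a formal positive charge and C6, with N9 and two hydroxyl oxygens as its neighbours, a formal negative charge. The two formal charges cancel, and that product is neutral overall. One level throughout, B3LYP-D3(BJ)/def2-SVP, geometries and harmonic frequencies included; 298.15 K, an ideal gas at 1 atm; in this class one molecule passes through the saddle point; each barrier is taken from the minimum at the reactant end of the path. From electronic to Gibbs free energy a barrier adds three changes: zero-point energy, thermal enthalpy, and entropy times minus the temperature. This step's barrier goes from 70.5 kcal/mol in electronic energy to 64.4 kcal/mol in free energy: by -6.1 kcal/mol. In the 40 steps counted for this class the median correction is -5.8 kcal/mol, four in five from -6.7 kcal/mol to -4.6 kcal/mol; this step's correction lies inside that range. On a further step of the class take 5.8 kcal/mol off the electronic barrier and keep a margin of 1.2 kcal/mol: that held in at least four of five counted steps. Checked on this step itself: 64.7 kcal/mol from the rule, 64.4 kcal/mol from the calculation, a distance of 0.3 kcal/mol, inside the margin. This step's electronic barrier is better taken from ωB97M-V/def2-TZVP, which on the same geometries gives 80.7 kcal/mol.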